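`c1(ccc(c(c1)Cl)Cl)C(=O)N1CCC(CC1)CNCc1c[c:9]([Cl:5])ccn1.c1[n-:6]ccc1`

What does it cost to bring N6 onto C9 in the step `c1(ccc(c(c1)Cl)Cl)C(=O)N1CCC(CC1)CNCc1c[c:9]([Cl:5])ccn1.c1[n-:6]ccc1>>c1cc[n:6](-[c:9]2ccnc(c2)CNCC2CCN(C(=O)c3ccc(c(Cl)c3)Cl)CC2)c1.[Cl-:5]`? In kind, the step is an attack by an anion at a halogen-bearing aromatic carbon. The drawn structures give the setting. C9 belongs to the six-membered pyridine ring of the substrate, para to the ring nitrogen, and it carries Cl5. Each of its two ring neighbours bears a hydrogen. A ring carbon next to the ring nitrogen carries a methylene group, and a chain through a secondary amine nitrogen reaches a piperidine ring, whose nitrogen bears a dichlorobenzoyl group. This whole part of the substrate, with its two other chlorines, keeps its bonds in the product as drawn. The pyrrolide is a five-membered ring with the formal negative charge on N6. C9-N6 forms and C9-Cl5 breaks; Cl5 leaves as chloride, and the product has the pyrrole ring bound through N6 to C9.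

How long is each of these two bonds at the transition state? In the reactant, the substrate has C9-Cl5 measuring 1.74 Å at the path's start. The saddle point shows C9-N6 of length 1.97 Å and C9-Cl5 at 1.78 Å at the saddle. The product has C9-N6 of length 1.40 Å at the path's end. In this text, the charges and the Wiberg bond orders come from GFN2-xTB. How far has each bond changed in that one structure? The transition state has C9-N6 with a bond order of 0.40 in the transition structure and C9-Cl5 with a bond order of 0.90. Which partner gives up charge there? The pyrrolide has given up charge at the transition state, and the substrate has taken up charge at the transition state.

What remains is the height of this structure. Coordinates and energies were obtained with OrbMol v2, which is a neural network potential. Here, gas-phase electronic energy is meant, counted from the two partners' complex, save where noted. For the attack of N6 on C9, the computation shows a 27.3 kcal/mol barrier. And where does the step finish? The whole step carries a reaction energy that comes to -37.4 kcal/mol between the minima at either end, the products lying together as one complex. The path was traced from one initial conformer. The potential aims to copy ωB97M-V in def2-TZVPD. The energy of the saddle point was lowered by three tenths of a kcal/mol, a shift fitted to DFT on steps of this kind.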